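Read as drawn, the two partners are `Cl[C:6]#[N+:4][O-:9]` and `CC(=O)/[CH:8]=[CH:2]/N(C)C`. In the first, C6 bears a chlorine and is triply bonded to N4, which carries the formal positive charge next to the negatively charged O9. In the second, C2 holds the dimethylamino group and C8 the acetyl group, with a double bond between these two carbons. The product `CC(=O)[C@@H:8]1[O:9][N:4]=[C:6](Cl)[C@H:2]1N(C)C` is a five-membered ring. To reach it, C6-C2 forms and O9-C8 forms in the same step. C6-N4 drops to a double bond, and C2-C8 drops to a single bond. At the saddle point the reacting atoms form a ring of five atoms, and the shape is s-cis.

The forecaster reasoned that the amino group pushes electron density toward C8, so that joining C6 to C2 would be the less suitable electronic pairing. It expected this pairing to raise the barrier against the other orientation, while the push-pull alkene and the chlorine on the dipole should still keep the addition easy. For the reaction energy, the forecaster argued that trading pi bonds for two sigma bonds should release much energy, and that the lost conjugation of the alkene partner would trim this somewhat.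

A convention comes before any energy: barriers are counted from the separated molecules; unless something else is named they are given in electronic energy, in the gas phase, at ωB97M-V/def2-TZVP//B3LYP-D3(BJ)/def2-SVP. For this saddle point the calculation gives a barrier of 13.1 kcal/mol in electronic energy above the separated molecules at ωB97M-V/def2-TZVP//B3LYP-D3(BJ)/def2-SVP in the gas phase. On the height of the climb, the blind forecast of 13.0 kcal/mol for the barrier in electronic energy above the separated molecules at ωB97M-V/def2-TZVP//B3LYP-D3(BJ)/def2-SVP in the gas phase was 0.1 kcal/mol too low, which counts as a hit. The product side lies at a reaction energy in electronic energy between the separate, relaxed molecules of the two sides at ωB97M-V/def2-TZVP//B3LYP-D3(BJ)/def2-SVP in the gas phase that comes to -48.3 kcal/mol. The blind forecast of -38.0 kcal/mol for the reaction energy in electronic energy between the separate, relaxed molecules of the two sides at ωB97M-V/def2-TZVP//B3LYP-D3(BJ)/def2-SVP in the gas phase was 10.3 kcal/mol too high.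

The same saddle point can be quoted in other kinds of energy. With the vibrational ground state included, going from electronic energy to electronic energy with zero-point energy at B3LYP-D3(BJ)/def2-SVP in the gas phase moves the barrier, counted from the separated molecules, by 0.7 kcal/mol, which counts as about the same. One step on, going from electronic energy to enthalpy at B3LYP-D3(BJ)/def2-SVP in the gas phase moves the barrier, counted from the separated molecules, by 0.3 kcal/mol, which counts as about the same. The free energy is a different matter: the computed value is a barrier of 27.5 kcal/mol in free energy (harmonic, 1 atm) above the separated molecules at ωB97M-V/def2-TZVP//B3LYP-D3(BJ)/def2-SVP in the gas phase. In the treatment of low modes after Grimme, the entropy of each vibration lies between that of a harmonic oscillator and that of a free rotor, closer to the rotor the softer the vibration, while zero-point energy and enthalpy stay harmonic. With it one obtains a barrier of 26.9 kcal/mol in free energy (low modes after Grimme, 1 atm) above the separated molecules at ωB97M-V/def2-TZVP//B3LYP-D3(BJ)/def2-SVP in the gas phase. Changing the standard state as well leaves a barrier of 25.0 kcal/mol in free energy (low modes after Grimme, 1 M) above the separated molecules at ωB97M-V/def2-TZVP//B3LYP-D3(BJ)/def2-SVP in the gas phase.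

Next comes the level of theory: with the saddle point and the minima on both sides kept as optimised at B3LYP-D3(BJ)/def2-SVP, the barrier in electronic energy above the separated molecules in the gas phase comes to 7.2 kcal/mol at B3LYP-D3(BJ)/def2-SVP, 10.2 kcal/mol at B3LYP-D3(BJ)/def2-TZVP, 12.3 kcal/mol at ωB97X-D/6-311+G(d,p) and 13.1 kcal/mol at ωB97M-V/def2-TZVP. Last, the medium. For toluene, going from the gas phase to the SMD (solvation model based on density) continuum model of toluene at B3LYP-D3(BJ)/def2-SVP, in electronic energy, raises the barrier, counted from the separated molecules, by 2.1 kcal/mol. For acetonitrile, going from the gas phase to the SMD (solvation model based on density) continuum model of acetonitrile at B3LYP-D3(BJ)/def2-SVP, in electronic energy, raises the barrier, counted from the separated molecules, by 2.6 kcal/mol.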